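Notes for later, the reaction as drawn: `c12c(c(NCCC[N:5](Cc3occc3)CCC[CH2:1][Br:3])ccn1)ccc(c2)-c1ccc(cc1)C(C)(C)C>>c1ccc(C[N+:5]2(CCC[CH2:1]2)CCCNc2ccnc3c2ccc(c3)-c2ccc(cc2)C(C)(C)C)o1.[Br-:3]`.

On seeing the structures, the forecaster thought that a neutral molecule would give a cation and an anion here. The forecaster reasoned that charge would separate with nothing around the molecule to ease it. It expected a late and strongly polar transition state for that reason. The forecaster judged C1 to be an open primary carbon and N5 a fairly good nucleophile. It thought the furan-bearing group would take a little from N5. The forecaster argued that bromide would be a good leaving group and would lower the cost of separating the charges. It also reasoned that the nearby amine hydrogen might help the departing bromide, but it judged that help to be limited. For the geometry it expected a strongly stretched C1-Br3 and an N5-C1 well formed at the transition state, though longer than in the product. From all this it guessed a value for the barrier and a length for each changing bond.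

The drawing shows a displacement of bromide by an amine of the same chain, which closes a ring.

Reading the drawing myself: N5 carries a furan-bearing methylene group, a three-carbon link to the ring system and the four-carbon arm that ends in C1. The new bond is N5-C1, and C1-Br3 is lost. The product has a five-membered ring holding a charged nitrogen, and bromide stands apart as an anion.

The source of the energies and coordinates is OrbMol v2, a neural network potential. For everything below, counting starts at the starting minimum, with gas-phase electronic energy, save where noted.

How high does the barrier lie? The computation shows a 23.9 kcal/mol barrier. The blind guess of 22.0 kcal/mol for the barrier ended up 1.9 kcal/mol too low. The step as a whole carries a reaction energy of -7.2 kcal/mol between the path's two minima, where the products stay together as an ion pair. A single initial conformer stands behind the barrier.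

Now the geometry. GFN2-xTB gave the Wiberg bond orders. For the two changing bonds the computed structure has a bond order of 0.56 for C1-Br3 at the saddle point and a bond order of 0.31 for N5-C1. By these bond orders, the transition state comes earlier than the late one the forecaster expected.

Next, the lengths, and C1-Br3 comes up here, the bond that breaks. The optimised structures show a C1-Br3 distance of 1.95 Å at the reactant end and C1-Br3 measuring 2.49 Å in the transition structure. The forecast of 2.60 Å for C1-Br3 turned out 0.11 Å too long.

Then the bond that forms. Here the geometries give N5-C1 at 1.53 Å at the path's end and N5-C1 measuring 2.06 Å at the saddle. The guess of 2.05 Å for N5-C1 proved 0.01 Å too short. The potential aims to copy ωB97M-V with def2-TZVPD.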